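Start with the groups on the reacting atoms in `CC(C)O[C-:4]([CH:6]=[CH2:8])[N+:5]#[C:3]C>>CC(C)O[C:4]1=[CH:6][CH2:8][C:3](C)=[N:5]1`. The step drawn here, read from left to right, is a 1,5-electrocyclisation of a C-vinyl nitrile ylide.

C4 carries the formal negative charge and bears the isopropoxy group through its oxygen. Its neighbour N5 carries the formal positive charge. C4 also bears the vinyl group, in which C6 is the inner carbon with one hydrogen and C8 is the terminal methylene carbon. N5 is joined by a triple bond to C3, and C3 bears a methyl group. The five atoms C3, N5, C4, C6 and C8 form an open chain in the reactant.

In the step, C3-C8 forms and links the two ends of that chain. C4-C6 rises to a double bond, and C6-C8 drops to a single bond. The product is a five-membered ring without formal charges: C8 is a methylene carbon between C6 and C3, and C3, bearing the methyl group, is doubly bonded to N5.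

B3LYP-D3(BJ)/def2-SVP, gas phase, for energies, geometries and harmonic frequencies alike; in this class one molecule passes through the saddle point, and both barriers count from the reactant at its lowest located minimum. No vibration is ever at rest; what all of them keep at absolute zero is the zero-point energy, and its change enters the barrier. -0.3 kcal/mol: that is the correction of this step, whose barrier is 10.3 kcal/mol in electronic energy and 10.0 kcal/mol with zero-point energy. 73 steps of the class are counted: their median correction is -0.5 kcal/mol, and four of five run from -0.6 kcal/mol to -0.3 kcal/mol; this step's correction lies at the upper end of that range. With only the electronic barrier of a further step in hand: take off 0.5 kcal/mol, keep 0.2 kcal/mol as margin; at least four of five counted steps lay inside. Here: 9.8 kcal/mol with the median correction, 10.0 kcal/mol by the calculation: 0.2 kcal/mol apart, inside the margin.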